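What has to change in `C[C:6](=[CH2:2])[CH2:9][S@:8](C)=[N:4]C(=O)c1ccc(F)cc1>>C[C:6]([CH2:2][N:4](C(=O)c1ccc(F)cc1)[S:8]C)=[CH2:9]`, and what does the calculation give for its barrier?

Start with the two drawn changes: C2-N4 is the bond that forms, and C9-S8 is the bond that breaks. The step drawn here, read from left to right, is a [2,3] rearrangement of an allyl sulfilimine to an N-allyl sulfenamide.

Now look at what the reactant is made of. It has a three-carbon allyl chain. C2 is a terminal methylene, drawn double to C6. C6 carries a methyl group, and C9 is a methylene joined by single bonds to C6 and to S8. S8 is a stereocentre as drawn; it bears a methyl group and C9, and it has a double bond to N4. N4 carries a benzoyl group whose ring has a fluorine para to the carbonyl.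

The reacting carbons are the two ends of the chain: C9 starts on sulfur, and C2 starts with no bond to nitrogen or sulfur. N4 and S8 are neighbours, and the new bond reaches from that nitrogen to the other end of the chain. Along the chain, C2-C6 drops to a single bond and C6-C9 rises to a double bond. The sulfur-nitrogen bond, drawn double in the reactant, is drawn single in the product.

The product has a new terminal methylene at C9. N4 now bears C2, the benzoyl group and S8, and S8 bears N4 and its methyl group.

Counted from the reactant at its lowest located minimum: electronic energies, gas phase, geometries from B3LYP-D3(BJ)/def2-SVP throughout. +4.6 kcal/mol: by so much this step's barrier moves from B3LYP-D3(BJ)/def2-SVP, 13.5 kcal/mol, to B3LYP-D3(BJ)/def2-TZVP, 18.1 kcal/mol. The 70 steps of its class computed alike show +3.6 kcal/mol in the median for that change, eight of ten between +2.7 kcal/mol and +4.5 kcal/mol: this step lies over the upper end of that span. For a next step of this class computed alike, add the class's median to its barrier at B3LYP-D3(BJ)/def2-SVP and allow 0.9 kcal/mol either way for the barrier at B3LYP-D3(BJ)/def2-TZVP: in the class itself that held for eight of ten or more of the steps. Taken as it is, this step's barrier at B3LYP-D3(BJ)/def2-SVP misses the one at B3LYP-D3(BJ)/def2-TZVP by 4.6 kcal/mol; the sum comes to 17.1 kcal/mol with the median, 1.0 kcal/mol away: outside the allowance. This step is one of the 70 steps counted. This step's barrier is better taken from ωB97M-V/def2-TZVP, which on the same geometries gives 25.7 kcal/mol.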